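Bonds to keep track of in `CN(C)C(=O)[C@H:5]1[CH2:6][O:2][C:3]1=O>>CN(C)C(=O)[CH:5]=[CH2:6].O=[C:3]=[O:2]`: C5-C3 and C6-O2 break, while C5-C6 and O2-C3 each rise to a double bond.

As drawn, from left to right, this step is a loss of carbon dioxide from a beta-lactone ([2+2] cycloreversion to an alkene).

Note to self: redraw the left side from the labels. The labelled reactant is `CN(C)C(=O)[C@H:5]1[CH2:6][O:2][C:3]1=O`, one neutral molecule with no formal charges. It has one four-membered ring. Walking round it, C5 is bonded to C6, C6 to O2, O2 to C3, and C3 back to C5. All four ring bonds appear in the list of changes: two break and two rise to double bonds.

Now the atoms one at a time. C3 carries two oxygens, ring atom O2 and an unlabelled carbonyl oxygen, and its double bond to that carbonyl oxygen is drawn the same on both sides of the arrow. O2 has only its two ring bonds. C6 is a methylene end, with two hydrogens and nothing else beyond the ring. C5 carries one hydrogen and the dimethylamide group, attached through the amide carbonyl carbon, with the nitrogen one atom further out and its two methyl groups beyond that. C5 is also the one stereocentre as drawn.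

Cutting C5-C3 and C6-O2 divides the ring into two fragments, C5 with C6 and O2 with C3. One molecule goes in and two come out, and every atom on the left is accounted for on the right.

The fragment with C5 and C6 becomes `[CH2:6]=[CH:5]C(=O)N(C)C`. C5-C6 is now a double bond, with a methylene end at C6 and the dimethylamide group still on C5. None of the bonds inside that group changes as drawn. The double bond stands right next to the amide carbonyl, and C5 is no longer a stereocentre.

The fragment with O2 and C3 becomes `O=[C:3]=[O:2]`, carbon dioxide. C3 is its central carbon, and O2 and the old carbonyl oxygen are its two oxygens.

At B3LYP-D3(BJ)/def2-SVP in the gas phase: electronic energies, counted from the minimum at the reactant end of the path; a bond's progress is the share made of its change in Wiberg bond order between the path's two ends.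

The barrier comes to 37.5 kcal/mol, the reaction energy to -14.7 kcal/mol.

The saddle point in numbers: C5-C3 1.89 Å (bond order 0.45) and C6-O2 2.03 Å (bond order 0.29).

There the two breaking bonds have come 59% of their way on the mean; in its class, 142 steps computed alike, the median is 59% and eight of ten lie between 57% and 60%: this step lies at that median.

These steps split at their median reaction energy, -14.7 kcal/mol: the more downhill half has its saddle points at a median of 59%, the other half at 59%: within a point of each other: in this class the two halves do not part; this step is of the more downhill half.

Its class beside two others computed alike, in the order of their median reaction energies; each gives that median and the median of how far the bonds have come at the saddle points: 222 steps of the kind a diimide reduction of an alkene: -71.4 kcal/mol, 21%; this step's own class, 142 steps: -14.7 kcal/mol, 59%; 408 steps of the kind a cheletropic loss of sulfur dioxide from a 3-sulfolene to a diene: +1.1 kcal/mol, 54%.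

Over the steps of this step's class the bond in C5-C3's place is the further along at the saddle point in 0 of every 100, the one in C6-O2's place in 98; in 2 the two are level or no call can be made; in this step C6-O2 is the further along.

On a next step of this step's class allow for 2 points to either side of the class's median: eight of ten or more of its steps lie within that. At the more reliable ωB97M-V/def2-TZVP the median reaction energy for the cheletropic loss of sulfur dioxide from a 3-sulfolene to a diene would be about +14 kcal/mol in place of +1.1 kcal/mol.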